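In the furan `Cl[c:5]1o[cH:3][cH:9][cH:7]1` the chlorine sits on C5, one of the two ring carbons joined to the ring oxygen; the other, C3, bears a hydrogen, and C7 and C9 make up the rest of the diene unit. In the quinone `O=C1C=C(F)C(=O)[CH:4]=[CH:6]1` the reacting double bond C4-C6 lies between the two carbonyl groups, C4 next to the carbonyl carbon that is bonded to the fluorine-bearing carbon, while the fluorinated double bond on the opposite side of the ring takes no part. Two bonds form: C5-C4 and C3-C6 are the new bonds. In the drawn structures C4-C6 drops to a single bond, as do C5-C7 and C9-C3, and C7-C9 rises to a double bond, which leaves the oxygen as a bridge in the product `O=C1C=C(F)C(=O)[C@@H]2[C@H]1[C@@H]1C=C[C@@]2(Cl)O1`. At the saddle point the reacting atoms form a ring of six atoms, and the approach is endo. All stationary points were optimised at B3LYP-D3(BJ)/def2-SVP in the gas phase; every other level is a single point on those structures. How high is the barrier, and how does the number differ from one level to another? A convention comes ahead of the energies: unless something else is named, an energy here is an electronic energy at B3LYP-D3(BJ)/def2-SVP in the gas phase, and a barrier is counted from the separated molecules. For the geometry's own level the calculation finds a 10.9 kcal/mol barrier in electronic energy above the separated molecules at B3LYP-D3(BJ)/def2-SVP in the gas phase, along with a reaction energy in electronic energy between the separate, relaxed molecules of the two sides at B3LYP-D3(BJ)/def2-SVP in the gas phase that comes to -8.8 kcal/mol. What remains when the same functional and basis set are used with the dispersion term left out? The single points yield a 22.2 kcal/mol barrier in electronic energy above the separated molecules at B3LYP/def2-SVP//B3LYP-D3(BJ)/def2-SVP in the gas phase, and going from B3LYP-D3(BJ)/def2-SVP to B3LYP/def2-SVP//B3LYP-D3(BJ)/def2-SVP, in electronic energy in the gas phase, raises the barrier, counted from the separated molecules, by 11.3 kcal/mol. The reaction energy there is a reaction energy in electronic energy between the separate, relaxed molecules of the two sides at B3LYP/def2-SVP//B3LYP-D3(BJ)/def2-SVP in the gas phase that comes to 2.0 kcal/mol. Next in line is the other basis set, for which the computed values are a 14.8 kcal/mol barrier in electronic energy above the separated molecules at B3LYP-D3(BJ)/def2-TZVP//B3LYP-D3(BJ)/def2-SVP in the gas phase and a reaction energy in electronic energy between the separate, relaxed molecules of the two sides at B3LYP-D3(BJ)/def2-TZVP//B3LYP-D3(BJ)/def2-SVP in the gas phase that comes to -3.6 kcal/mol. Against the geometry's own level, going from B3LYP-D3(BJ)/def2-SVP to B3LYP-D3(BJ)/def2-TZVP//B3LYP-D3(BJ)/def2-SVP, in electronic energy in the gas phase, raises the barrier, counted from the separated molecules, by 3.9 kcal/mol. The remaining level has another functional and another basis set, and it returns an 11.2 kcal/mol barrier in electronic energy above the separated molecules at M06-2X/6-31G(d)//B3LYP-D3(BJ)/def2-SVP in the gas phase beside a reaction energy in electronic energy between the separate, relaxed molecules of the two sides at M06-2X/6-31G(d)//B3LYP-D3(BJ)/def2-SVP in the gas phase that comes to -14.9 kcal/mol. For this saddle point, going from B3LYP-D3(BJ)/def2-SVP to M06-2X/6-31G(d)//B3LYP-D3(BJ)/def2-SVP, in electronic energy in the gas phase, moves the barrier, counted from the separated molecules, by 0.3 kcal/mol, which counts as about the same. Outside that comparison, ωB97M-V/def2-TZVP, which benchmarks usually find more accurate, gives this step a barrier of 13.7 kcal/mol and a reaction energy of -14.0 kcal/mol on the same geometries.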